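Here is today's case, and your eye goes straight to the groups on the reacting atoms: `C[C@@:5]1(C(F)(F)C(F)(F)F)[CH:2]=[CH:4][CH2:6]1>>C/[C:5](C(F)(F)C(F)(F)F)=[CH:2]\[CH:4]=[CH2:6]`. What sits on C5? A methyl group, a pentafluoroethyl group and the two ring neighbours C2 and C6, so C5 has four different substituents and no hydrogen. It is the one stereocentre on the left side, as the marking in the drawing tells you. And the other ring atoms? C6 is a methylene carbon with two hydrogens. C2 and C4 each carry one hydrogen, and they share the ring's double bond. All five fluorines stand on the side chain: two on the carbon joined to C5, three on the carbon beyond it. So the reacting atoms are four carbons in a four-membered ring, and the fluorines lie outside that ring.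

Now read across the arrow. What has become of the ring? It is gone: the right side shows an open chain of four carbons, running C5, C2, C4, C6. Which bond has to go? C5-C6 breaks, and it is the one bond lost among these atoms. What happens to the others? C5-C2 rises to a double bond, C4-C6 rises to a double bond, and C2-C4 drops to a single bond. Each of the four ring bonds therefore changes. No hydrogen moves from one carbon to another, and no atom enters or leaves, so reactant and product are isomers. The product is a diene with a methylene end at C6. C5 is a stereocentre no longer: it carries its methyl and pentafluoroethyl groups on a double bond. The drawing fixes that double bond as well, with the methyl group and C4 on the same side of C5-C2 and the pentafluoroethyl group on the other side.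

What does it cost to break open this ring?

Each number in a solvent rests on single points at the gas-phase geometries, in electronic energy at B3LYP-D3(BJ)/def2-SVP, and is set against the gas phase; the barrier is counted from the minimum at the reactant end of the path; up to 0.5 kcal/mol counts as about the same. For this ring opening the calculation finds a barrier of 38.5 kcal/mol in the gas phase. The conductor-like model raises the barrier by 0.4 kcal/mol in acetonitrile and raises it by 0.3 kcal/mol in toluene: both count as about the same as in the gas phase. SMD raises the barrier by 1.0 kcal/mol in acetonitrile and raises it by 0.8 kcal/mol in toluene. Between the conductor-like model and SMD the barrier differs most for acetonitrile: by 0.6 kcal/mol, SMD's being the higher. By charge is meant the IAO charge. The labelled atoms are the four ring carbons of the reactant as drawn, C2, C4, C5 and C6: at them C5-C6 breaks, C5-C2 and C4-C6 each rise to a double bond, and C2-C4 drops to a single bond. The labelled atoms bear about as much charge, whatever its sign, at the transition state as at the reactant end of the path. In every 100 steps computed alike whose labelled atoms bear about as much charge, signs aside, at the transition state, acetonitrile in the conductor-like model lowers the barrier in 51, raises it in 16 and leaves it about the same in 33: this step belongs to the 33 with about the same barrier; in SMD acetonitrile raises this step's barrier.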